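As drawn, `C[C@@H:1](c1ccoc1)[OH:9].C1CC[C:2](=[O:3])C1>>C[C:1](c1ccoc1)=[O:9].C1CC[CH:2]([OH:3])C1` brings an alcohol and a ketone together. C1 carries a methyl group, a five-membered ring with one oxygen atom in it, the hydroxyl oxygen O9 and the hydrogen H1, and the hydroxyl hydrogen H9 sits on O9. C2 is the carbonyl carbon of a five-membered carbon ring, flanked by two methylene groups and doubly bonded to O3. Reading the two sides against each other, two bonds form, H1-C2 and H9-O3, and two break, H1-C1 and O9-H9. C1-O9 rises to a double bond and C2-O3 drops to a single bond. The alcohol on the left thus becomes a ketone, and the ketone on the left becomes an alcohol. The step drawn here, read from left to right, is an uncatalysed transfer of two hydrogens from an alcohol to a carbonyl group.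

How high is the barrier of this step, and how far does that number depend on the level used to evaluate it? Which way does each change of level shift the barrier, and by how much? What energy separates the two sides, and does its sign stay the same from level to level? The saddle point and the minima on both sides were optimised at B3LYP-D3(BJ)/def2-SVP, and each further level in this discussion is a single point on those geometries. The structures stay the same throughout, and the level of the energy evaluation is what changes. The level is B3LYP-D3(BJ)/def2-SVP in the gas phase and the energies are given in electronic energy, unless something else is named; a barrier is counted from the separated molecules.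

Start with the dispersion term of the geometry's own level: at B3LYP-D3(BJ)/def2-SVP, in electronic energy, the D3(BJ) dispersion term lowers the barrier, counted from the separated molecules, by 7.9 kcal/mol. The next two levels share one functional and differ in basis set. For the first of these, in electronic energy in the gas phase, the change from B3LYP-D3(BJ)/def2-SVP to M06-2X/6-31G(d)//B3LYP-D3(BJ)/def2-SVP raises the barrier, counted from the separated molecules, by 6.9 kcal/mol. For the second, in electronic energy in the gas phase, the change from B3LYP-D3(BJ)/def2-SVP to M06-2X/def2-TZVP//B3LYP-D3(BJ)/def2-SVP raises the barrier, counted from the separated molecules, by 8.7 kcal/mol. Two levels remain, each with a functional of its own. Taking the third functional of the series, in electronic energy in the gas phase, the change from B3LYP-D3(BJ)/def2-SVP to ωB97M-V/def2-TZVP//B3LYP-D3(BJ)/def2-SVP raises the barrier, counted from the separated molecules, by 9.3 kcal/mol. Then, for the remaining level, in electronic energy in the gas phase, the change from B3LYP-D3(BJ)/def2-SVP to ωB97X-D/6-311+G(d,p)//B3LYP-D3(BJ)/def2-SVP raises the barrier, counted from the separated molecules, by 7.6 kcal/mol.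

Those are the shifts, and the barriers themselves come in the same order of levels, with the geometry's own level at the head. On the geometries optimised at B3LYP-D3(BJ)/def2-SVP, the saddle point's and those of the minima on both sides, the barrier in electronic energy above the separated molecules in the gas phase comes to 18.5 kcal/mol at B3LYP-D3(BJ)/def2-SVP, 26.3 kcal/mol at B3LYP/def2-SVP, 25.3 kcal/mol at M06-2X/6-31G(d), 27.2 kcal/mol at M06-2X/def2-TZVP, 27.8 kcal/mol at ωB97M-V/def2-TZVP and 26.1 kcal/mol at ωB97X-D/6-311+G(d,p).

Now the reaction energies. Each side of the drawn reaction has one carbonyl group and one hydroxyl group, and the two sides differ in which ring system carries which. What energy lies between them? The step comes with a -0.4 kcal/mol reaction energy in electronic energy between the separate, relaxed molecules of the two sides at B3LYP-D3(BJ)/def2-SVP in the gas phase and a -0.5 kcal/mol reaction energy in electronic energy between the separate, relaxed molecules of the two sides at B3LYP/def2-SVP//B3LYP-D3(BJ)/def2-SVP in the gas phase. Next stand a 0.2 kcal/mol reaction energy in electronic energy between the separate, relaxed molecules of the two sides at M06-2X/6-31G(d)//B3LYP-D3(BJ)/def2-SVP in the gas phase and a 0.4 kcal/mol reaction energy in electronic energy between the separate, relaxed molecules of the two sides at M06-2X/def2-TZVP//B3LYP-D3(BJ)/def2-SVP in the gas phase. The series closes with a 0.6 kcal/mol reaction energy in electronic energy between the separate, relaxed molecules of the two sides at ωB97M-V/def2-TZVP//B3LYP-D3(BJ)/def2-SVP in the gas phase and a 0.7 kcal/mol reaction energy in electronic energy between the separate, relaxed molecules of the two sides at ωB97X-D/6-311+G(d,p)//B3LYP-D3(BJ)/def2-SVP in the gas phase.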